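What does the barrier of `C[CH:1]=O.O=[C:2](O)[NH2:7]>>C[C:1](=O)[NH2:7].O=[CH:2]O` come to in two kinds of calculation, and what do I allow for on a next step of this sort?

Begin with what has to be made and broken: H1-C2 and C1-N7 are the bonds to make, C1-H1 and C2-N7 the bonds to break. A carbon-hydrogen bond forms, a carbon-nitrogen bond forms, a carbon-hydrogen bond breaks and a carbon-nitrogen bond breaks: this step and the other members of its class, steps that start from two molecules, taken from a public data set and computed anew, share this pattern of bonds. For the class it counts which bonds change and which of them share an atom, nothing else in the molecules; no member has more than 9 non-hydrogen atoms.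

One molecule is acetaldehyde, `C[CH:1]=O`. Its reacting carbon C1 is a carbonyl carbon that carries a methyl group, a doubly bonded oxygen and the hydrogen H1. The other molecule is carbamic acid, `[NH2:7][C:2](=O)O`. Its reacting carbon C2 is a carbonyl carbon too, carrying a doubly bonded oxygen, a hydroxyl group and the nitrogen N7, which bears two hydrogens. Neither molecule carries a formal charge, and neither drawing holds a ring. H1 is the only hydrogen on C1, and N7 is the only nitrogen in either molecule. At the saddle point C1, H1, C2 and N7 form a ring of four atoms. New in the products are these: C1 now bears N7 where it bore H1, in acetamide, `C[C:1]([NH2:7])=O`; C2 now bears the former H1 where it bore N7, in formic acid, `O=CO`.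

Counted from the separated molecules: electronic energies, gas phase, geometries from B3LYP-D3(BJ)/def2-SVP throughout. +5.6 kcal/mol: by so much this step's barrier moves from B3LYP-D3(BJ)/def2-SVP, 56.4 kcal/mol, to ωB97M-V/def2-TZVP, 62.0 kcal/mol. Among the 60 steps of its class computed alike the median move is +6.6 kcal/mol; between +4.9 kcal/mol and +11.8 kcal/mol lie eight of ten: this step lies inside that span. Take the barrier at B3LYP-D3(BJ)/def2-SVP of a next step computed alike and add the median of its class; the barrier at ωB97M-V/def2-TZVP should lie within 5.2 kcal/mol of that: it held in eight of ten or more of these steps. With nothing added this step's barriers at B3LYP-D3(BJ)/def2-SVP and at ωB97M-V/def2-TZVP lie 5.6 kcal/mol apart; adding the median gives 63.0 kcal/mol and leaves 1.0 kcal/mol: within the allowance. This step belongs to the 60 steps counted.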